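Bonds to make and break, reading `N#C[c:9]1[cH:6][cH:8]o[cH:5]1.O=C1C=C(Br)C(=O)[CH:4]=[CH:7]1>>N#C[C:9]1=[CH:6][C@@H:8]2O[C@H:5]1[C@@H:7]1C(=O)C=C(Br)C(=O)[C@H:4]21`: C8-C4 and C5-C7 form, and no bond breaks as drawn. In `N#C[c:9]1[cH:6][cH:8]o[cH:5]1` the ring has five atoms, with C8 and C5 both joined to the oxygen and the cyano group on C9. In `O=C1[CH:7]=[CH:4]C(=O)C(Br)=C1` the ring has six atoms and two carbonyl groups; C4 and C7 each carry one hydrogen, and the bromine stands on the other carbon-carbon double bond. C6-C9 rises to a double bond. C8-C6 and C9-C5 drop to single bonds, and C4-C7 drops to a single bond. In the product the oxygen bridges C8 and C5 across a new six-membered carbon ring: C8, C6, C9, C5, C7, C4.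

The step drawn here, read from left to right, is a Diels-Alder reaction.

The saddle point and the minima on both sides were optimised at B3LYP-D3(BJ)/def2-SVP, and every other level here is a single point on those geometries. At the saddle point the reacting atoms form a ring of six atoms, and the transition state is endo. How high is the climb to it, and how far does that number differ from level to level? What does each level give for the reaction energy?

Convention for these notes: unless something else is named, barriers are counted from the separated molecules and given in electronic energy, in the gas phase, at B3LYP-D3(BJ)/def2-SVP.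

Shifts come next, one level at a time, starting with the two that keep the functional name of the geometry's own level. In the calculation, with B3LYP-D3(BJ)/def2-SVP as the reference, B3LYP/def2-SVP//B3LYP-D3(BJ)/def2-SVP gives a barrier, counted from the separated molecules, that is 12.4 kcal/mol higher, in electronic energy in the gas phase. On the other basis set, with B3LYP-D3(BJ)/def2-SVP as the reference, B3LYP-D3(BJ)/def2-TZVP//B3LYP-D3(BJ)/def2-SVP gives a barrier, counted from the separated molecules, that is 4.2 kcal/mol higher, in electronic energy in the gas phase.

Now the next functional name, one basis set after the other. Here with B3LYP-D3(BJ)/def2-SVP as the reference, PBE0-D3(BJ)/def2-SVP//B3LYP-D3(BJ)/def2-SVP gives a barrier, counted from the separated molecules, that is 4.4 kcal/mol lower, in electronic energy in the gas phase. Then with B3LYP-D3(BJ)/def2-SVP as the reference, PBE0-D3(BJ)/def2-TZVP//B3LYP-D3(BJ)/def2-SVP moves the barrier, counted from the separated molecules, by no more than 1.0 kcal/mol, in electronic energy in the gas phase: the two values count as about the same.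

One functional name remains. For this last one, with B3LYP-D3(BJ)/def2-SVP as the reference, ωB97X-D/def2-TZVP//B3LYP-D3(BJ)/def2-SVP gives a barrier, counted from the separated molecules, that is 5.7 kcal/mol higher, in electronic energy in the gas phase.

Now the barriers themselves, in that same order of levels, with the reference at the head. As computed, on the geometries optimised at B3LYP-D3(BJ)/def2-SVP, the saddle point's and those of the minima on both sides, the barrier in electronic energy above the separated molecules in the gas phase comes to 12.7 kcal/mol at B3LYP-D3(BJ)/def2-SVP, 25.1 kcal/mol at B3LYP/def2-SVP, 16.9 kcal/mol at B3LYP-D3(BJ)/def2-TZVP, 8.3 kcal/mol at PBE0-D3(BJ)/def2-SVP, 11.7 kcal/mol at PBE0-D3(BJ)/def2-TZVP and 18.4 kcal/mol at ωB97X-D/def2-TZVP.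

The reaction energies get their own list, again with the reference at the head. For the step as drawn, the calculation has a -6.7 kcal/mol reaction energy at B3LYP-D3(BJ)/def2-SVP in the gas phase, in electronic energy, between the separate, relaxed molecules of the two sides. Beside it stands a 4.1 kcal/mol reaction energy at B3LYP/def2-SVP//B3LYP-D3(BJ)/def2-SVP in the gas phase, in electronic energy, between the separate, relaxed molecules of the two sides. Then comes a -1.7 kcal/mol reaction energy at B3LYP-D3(BJ)/def2-TZVP//B3LYP-D3(BJ)/def2-SVP in the gas phase, in electronic energy, between the separate, relaxed molecules of the two sides. Next is a -15.9 kcal/mol reaction energy at PBE0-D3(BJ)/def2-SVP//B3LYP-D3(BJ)/def2-SVP in the gas phase, in electronic energy, between the separate, relaxed molecules of the two sides. After that stands a -12.0 kcal/mol reaction energy at PBE0-D3(BJ)/def2-TZVP//B3LYP-D3(BJ)/def2-SVP in the gas phase, in electronic energy, between the separate, relaxed molecules of the two sides. Closing the series is a -8.3 kcal/mol reaction energy at ωB97X-D/def2-TZVP//B3LYP-D3(BJ)/def2-SVP in the gas phase, in electronic energy, between the separate, relaxed molecules of the two sides.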